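Start from the drawing: `CC(C)/[CH:5]=[S+:1]/[O-:7].c1csc([CH:3]=[CH2:6])c1>>CC(C)[C@@H:5]1[S:1][O:7][CH2:6][C@@H:3]1c1cccs1`. C5 carries an isopropyl group and one hydrogen, and it is double-bonded to S1. S1 bears a formal positive charge, and its neighbour O7 bears a formal negative one. On the other partner, C3 carries the thienyl ring, while C6 is a bare methylene end. Two new bonds form, C5-C3 and O7-C6. C5-S1 drops to a single bond. C3-C6 drops to a single bond too. The product is a ring of five atoms: S1, O7, C6, C3 and C5.

The step drawn here, read from left to right, is a 1,3-dipolar cycloaddition of a sulfine (a thiocarbonyl oxide) to an alkene.

The forecaster reasoned that a weak, polarized sulfur-oxygen bond would make the sulfine a reactive partner. It reasoned that conjugation would activate the alkene. The barrier should then be low. For the overall energy, the forecaster reasoned that trading two pi bonds for two sigma bonds would pay strongly. It expected the weak sulfur-oxygen single bond in the new ring to take some of that back. The lost conjugation between the alkene and the thienyl ring should also cost something. The forecaster assumed that leaving out zero-point and thermal corrections would make the energy release look large.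

One saddle point can be quoted as several barriers, so a chemist has to pin down which one is meant. Energies are given in electronic energy at ωB97M-V/def2-TZVP//B3LYP-D3(BJ)/def2-SVP in the gas phase, unless something else is named, and a barrier is counted from the separated molecules. How high is the climb? The calculation arrives at an 18.1 kcal/mol barrier in electronic energy above the separated molecules at ωB97M-V/def2-TZVP//B3LYP-D3(BJ)/def2-SVP in the gas phase. The blind forecast of 13.0 kcal/mol for the barrier in electronic energy above the separated molecules at ωB97M-V/def2-TZVP//B3LYP-D3(BJ)/def2-SVP in the gas phase was 5.1 kcal/mol too low.

Now keep the structures and change the method. With the saddle point and the minima on both sides kept as optimised at B3LYP-D3(BJ)/def2-SVP, the barrier in electronic energy above the separated molecules in the gas phase comes to 6.2 kcal/mol at B3LYP-D3(BJ)/def2-SVP, 20.1 kcal/mol at B3LYP/6-31G(d), 21.2 kcal/mol at ωB97X-D/def2-TZVP and 18.1 kcal/mol at ωB97M-V/def2-TZVP. Set against the geometry's own method, one shift reads like this: in electronic energy in the gas phase, the change from B3LYP-D3(BJ)/def2-SVP to B3LYP/6-31G(d)//B3LYP-D3(BJ)/def2-SVP raises the barrier, counted from the separated molecules, by 13.9 kcal/mol. Worth a note as well, in electronic energy in the gas phase, the change from B3LYP-D3(BJ)/def2-SVP to ωB97X-D/def2-TZVP//B3LYP-D3(BJ)/def2-SVP raises the barrier, counted from the separated molecules, by 15.0 kcal/mol.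

Where does the step lead? The path ends with a reaction energy in electronic energy between the minima at the two ends of the path at ωB97M-V/def2-TZVP//B3LYP-D3(BJ)/def2-SVP in the gas phase that comes to -23.4 kcal/mol. The geometry's own method has a reaction energy in electronic energy between the minima at the two ends of the path at B3LYP-D3(BJ)/def2-SVP in the gas phase that comes to -27.4 kcal/mol. The calculation also has a reaction energy in electronic energy between the separate, relaxed molecules of the two sides at ωB97M-V/def2-TZVP//B3LYP-D3(BJ)/def2-SVP in the gas phase that comes to -33.0 kcal/mol. The blind forecast of -32.0 kcal/mol for the reaction energy in electronic energy between the separate, relaxed molecules of the two sides at ωB97M-V/def2-TZVP//B3LYP-D3(BJ)/def2-SVP in the gas phase was 1.0 kcal/mol too high, which counts as a hit.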